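`O=[S:6]1(=O)[CH2:5][C:4](Br)=[CH:3][C@@H:9]1c1ccccc1`

Look at the ring before you think about anything else. The ring has five atoms. S6 carries two oxygens and is bonded to C5 and C9. C5 is a methylene carbon, C4 bears a bromine and is double-bonded to C3, and C9 bears a phenyl group. Here is the step as drawn: `O=[S:6]1(=O)[CH2:5][C:4](Br)=[CH:3][C@@H:9]1c1ccccc1>>O=[S:6]=O.Br[C:4](=[CH2:5])/[CH:3]=[CH:9]/c1ccccc1`.

The step drawn here, read from left to right, is a cheletropic loss of sulfur dioxide from a 3-sulfolene to a diene.

Which bonds have to change? C5-S6 breaks and C9-S6 breaks, and sulfur dioxide leaves. C5-C4 rises to a double bond, C3-C9 rises to a double bond, and C4-C3 drops to a single bond.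

How high should the climb be, judging from the structures alone? The forecaster reasoned that the phenyl group on C9 would conjugate with the developing C3-C9 double bond. It expected this to stabilise the transition state and to bring the barrier below that of the parent ring. The bromine on C4 should have little effect on the barrier. And what should the whole step cost? The forecaster judged that two new pi bonds and a conjugated diene would only partly repay two broken carbon-sulfur bonds, so it expected a positive electronic reaction energy.

Now you need a convention for the numbers. Unless something else is named, an energy here is an electronic energy at ωB97M-V/def2-TZVP on geometries from B3LYP-D3(BJ)/def2-SVP in the gas phase, and a barrier is counted from the reactant at its lowest located minimum.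

How high is the saddle point, then? The calculation arrives at a 29.4 kcal/mol barrier in electronic energy above the reactant at its lowest located minimum at ωB97M-V/def2-TZVP//B3LYP-D3(BJ)/def2-SVP in the gas phase. The blind forecast of 32.0 kcal/mol for the barrier in electronic energy above the reactant at its lowest located minimum at ωB97M-V/def2-TZVP//B3LYP-D3(BJ)/def2-SVP in the gas phase lies 2.6 kcal/mol over the calculated value.

That is one barrier, but you can quote the same saddle point in several kinds of energy, so let us walk through them. Next comes a 27.6 kcal/mol barrier in electronic energy with zero-point energy above the reactant at its lowest located minimum at ωB97M-V/def2-TZVP//B3LYP-D3(BJ)/def2-SVP in the gas phase. For the enthalpy you have a 27.9 kcal/mol barrier in enthalpy above the reactant at its lowest located minimum at ωB97M-V/def2-TZVP//B3LYP-D3(BJ)/def2-SVP in the gas phase.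

What is the free energy of activation? It is the difference between the transition state and the reactant that enters the rate of the step.

In the harmonic treatment you find a 26.8 kcal/mol barrier in free energy (harmonic, 1 atm) above the reactant at its lowest located minimum at ωB97M-V/def2-TZVP//B3LYP-D3(BJ)/def2-SVP in the gas phase. With the low modes treated after Grimme, the saddle point stands at a 27.0 kcal/mol barrier in free energy (low modes after Grimme, 1 atm) above the reactant at its lowest located minimum at ωB97M-V/def2-TZVP//B3LYP-D3(BJ)/def2-SVP in the gas phase. For the other standard state, the harmonic treatment comes to a 26.8 kcal/mol barrier in free energy (harmonic, 1 M) above the reactant at its lowest located minimum at ωB97M-V/def2-TZVP//B3LYP-D3(BJ)/def2-SVP in the gas phase, and the Grimme treatment comes to a 27.0 kcal/mol barrier in free energy (low modes after Grimme, 1 M) above the reactant at its lowest located minimum at ωB97M-V/def2-TZVP//B3LYP-D3(BJ)/def2-SVP in the gas phase.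

From where do you count all this? The minimum at the reactant end of the path is a starting point of its own, and from there the calculation has a 29.4 kcal/mol barrier in electronic energy above the minimum at the reactant end of the path at ωB97M-V/def2-TZVP//B3LYP-D3(BJ)/def2-SVP in the gas phase.

Where does the step lead? The step comes to a reaction energy of 13.0 kcal/mol in electronic energy between the separate, relaxed molecules of the two sides at ωB97M-V/def2-TZVP//B3LYP-D3(BJ)/def2-SVP in the gas phase. The blind forecast of 9.0 kcal/mol for the reaction energy in electronic energy between the separate, relaxed molecules of the two sides at ωB97M-V/def2-TZVP//B3LYP-D3(BJ)/def2-SVP in the gas phase lies 4.0 kcal/mol under the calculated value. The path closes with a reaction energy of 11.6 kcal/mol in electronic energy between the minima at the two ends of the path at ωB97M-V/def2-TZVP//B3LYP-D3(BJ)/def2-SVP in the gas phase. The same path also carries a reaction energy of -0.7 kcal/mol in electronic energy between the minima at the two ends of the path at B3LYP-D3(BJ)/def2-SVP in the gas phase.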